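Exam question: how high is the barrier of the step `[c:9]1([O-:8])nc2c(cc(Cc3ccc(cc3)F)cc2)o1.[CH3:6][Br:1]>>c12cc(Cc3ccc(cc3)F)ccc1n[c:9](o2)[O:8][CH3:6].[Br-:1]`, and what does "the barrier" mean for it?

O8 carries the formal negative charge and is bonded to C9, whose other neighbours are a ring nitrogen and a ring oxygen. C6 is the carbon of a methyl group and is bonded to Br1, which leaves the product side as bromide with the negative charge. The fluorinated benzyl group is attached to the six-membered ring of the fused system. Two bonds change as drawn: O8-C6 forms and C6-Br1 breaks. The step is an SN2 attack on an alkyl halide by an aryloxide.

Two questions are open. In which kind of energy is the barrier quoted, and from which zero is it counted?

The geometries and energies were computed with OrbMol v2 (a neural network potential). In this answer, barriers count from the separated molecules, in gas-phase electronic energy, unless said otherwise. The saddle point of the step stands at a barrier of 7.5 kcal/mol, in electronic energy, above the separate molecules. The path began from one starting conformer.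

Now the kind of energy. The treatment of low modes after Grimme gives each vibration an entropy between that of a harmonic oscillator and that of a free rotor, the softer the vibration the closer to the rotor, while zero-point energy and enthalpy stay harmonic. Free energy (low modes after Grimme, 298 K, 1 atm) instead of electronic energy raises the barrier measured from the isolated molecules by 11.8 kcal/mol. The same saddle point has a barrier of 19.3 kcal/mol, in free energy, above the isolated molecules.

Now the zero of the count. Beside the two molecules apart, there is a second reference: the minimum in which the two partners lie together. For that reference the saddle point has a barrier of 17.5 kcal/mol, in electronic energy, above the partners' complex. Counting from the partners' complex instead of the isolated molecules puts 10.0 kcal/mol on the electronic barrier. In free energy, the saddle point has a barrier of 19.1 kcal/mol, in free energy, above the partners' complex. The potential imitates ωB97M-V in def2-TZVPD.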